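`C/[N+:2]([CH2-:3])=[CH:1]\c1ccccc1.Cl[C:5]#[CH:9]`

Let us begin with the ring of five atoms in which the bonds change; going round it we meet C1, N2, C3, C9 and C5. We write the reaction on the board: `C/[N+:2]([CH2-:3])=[CH:1]\c1ccccc1.Cl[C:5]#[CH:9]>>C[N:2]1[CH2:3][CH:9]=[C:5](Cl)[C@@H:1]1c1ccccc1`. On the left we have N2 with its methyl group and its formal positive charge. N2 is double-bonded to C1, which carries the phenyl ring and one hydrogen, and single-bonded to C3, the methylene end, which carries the formal negative charge. In the second molecule, C5 holds the chlorine, C9 holds a hydrogen, and a triple bond joins the two. As drawn, from left to right, this step is a 1,3-dipolar cycloaddition of an azomethine ylide to an alkyne.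

Now we read the right-hand side. Two bonds form, C1-C5 and C3-C9, and they close the ring. C1-N2 drops to a single bond. C5 and C9 stay joined, now by a double bond in the ring, with the chlorine still on C5 and the phenyl ring still on C1. The formal charges are gone from N2 and C3.

That much the drawings tell us; the rest we ask of the calculation as we walk from the reactant end to the product end. Two conventions go on the board. For the numbers to come, energies are given in electronic energy at B3LYP-D3(BJ)/def2-SVP in the gas phase, unless something else is named, and a barrier is counted from the complex of the two partners. For the bonds, bond orders are Wiberg bond orders in the IAO basis.

Where does the transition state lie? The transition state lies at 20% of the stretch of the path in which the bonds change. We put our finger on C1-C5 and C3-C9 at that place. In the calculation, the point at 20% of the stretch of the path in which the bonds change has an electronic energy at B3LYP-D3(BJ)/def2-SVP in the gas phase of 3.0 kcal/mol above the complex of the two partners, with 2.58 Å for C1-C5 (bond order 0.15), 2.56 Å for C3-C9 (0.18). How high is the climb to this saddle point? The calculation finds a 3.0 kcal/mol barrier in electronic energy above the complex of the two partners at B3LYP-D3(BJ)/def2-SVP in the gas phase. Beside it stands a 3.4 kcal/mol barrier in electronic energy above the complex of the two partners at ωB97M-V/def2-TZVP//B3LYP-D3(BJ)/def2-SVP in the gas phase.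

Is this transition state early or late? Early or late is judged here by the bond orders: on average the two forming bonds have come 15% of their way at the transition state (early under 40%, late over 60%), which makes it early; the place on the way, in per cent of the stretch, is a second measure. Which of C1-C5 and C3-C9 has come further at the saddle point? At the transition state, C3-C9 and C1-C5 are about equally far along. And along the whole stretch, do the two bonds change together or one after the other? Along the path C3-C9 and C1-C5 change together. The path runs in one stage.

We turn to C1-C5 and C3-C9 once more, past the saddle point. The point at 76% of the stretch of the path in which the bonds change has an electronic energy at B3LYP-D3(BJ)/def2-SVP in the gas phase of 42.6 kcal/mol below the complex of the two partners, with 1.84 Å for C1-C5 (bond order 0.79), 1.85 Å for C3-C9 (0.83). From the point at 76% of that stretch the energy has 41.1 kcal/mol yet to fall to the minimum at the product end of the path. The computed profile carries a reaction energy of -83.7 kcal/mol in electronic energy between the minima at the two ends of the path at B3LYP-D3(BJ)/def2-SVP in the gas phase.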